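The reactant end of the path holds two molecules, `[O-][N+]#CCl` and `CC#CCC`, and the step as drawn is `Cl[C:1]#[N+:3][O-:9].CC[C:7]#[C:8]C>>CC[c:7]1[c:1](Cl)[n:3][o:9][c:8]1C`. The step drawn here, read from left to right, is a 1,3-dipolar cycloaddition of a nitrile oxide to an alkyne.

In the nitrile oxide `Cl[C:1]#[N+:3][O-:9]`, C1 bears the chlorine atom and is joined to N3 by a triple bond, and N3 is joined to O9 by a single bond. N3 carries a formal positive charge and O9 a formal negative charge. The atoms C1, N3 and O9 make up an unbranched chain with C1 and O9 at its two ends. In the alkyne `CC[C:7]#[C:8]C`, C7 and C8 are joined by a triple bond; C7 bears an ethyl group and C8 a methyl group.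

In the product `CC[c:7]1[c:1](Cl)[n:3][o:9][c:8]1C`, the atoms C7, C1, N3, O9 and C8 make up a ring of five atoms, closed by the link from C8 back to C7. The chlorine atom stays on C1, the ethyl group on C7 and the methyl group on C8, and the product carries no formal charges. Two bonds form, C1-C7 and O9-C8, and no bond is drawn as breaking. One end of the chain meets C7 and the other meets C8, so the ring closes. C1-N3 and C7-C8, each triple in the reactants, are part of the ring in the product, and N3-O9 lies in the ring as well.

For what comes now, here the level is B3LYP-D3(BJ)/def2-SVP in the gas phase, energies are told in electronic energy and a barrier is measured from the complex of the two partners, save where something else is named. Likewise, the bond orders are of Wiberg's kind, in the IAO basis and the charges are IAO charges. The questions about the path concern the two new bonds, C1-C7 and O9-C8.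

Where on the path does the transition state lie? The transition state is reached at 19% of the stretch of the path in which the bonds change. The atoms to look at there are C1 and C7 in one pair, O9 and C8 in the other. 19% of the way along the stretch of the path in which the bonds change, the electronic energy at B3LYP-D3(BJ)/def2-SVP in the gas phase lies 12.4 kcal/mol above the complex of the two partners; C1-C7 measures 2.31 Å (bond order 0.22), O9-C8 measures 2.46 Å (0.15).

How high is the barrier? The climb amounts to a barrier of 12.4 kcal/mol above the complex of the two partners, in electronic energy at B3LYP-D3(BJ)/def2-SVP in the gas phase. Beside it stands a barrier of 15.1 kcal/mol above the complex of the two partners, in electronic energy at ωB97M-V/def2-TZVP//B3LYP-D3(BJ)/def2-SVP in the gas phase.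

How far have the bond changes come at the transition state? Judged by how far the bond changes have come at the transition state, 16% on average (under 40% early, over 60% late), the transition state is early; the per cent of the stretch says where it lies on the way, which is another measure. Along the path the bonds change in one stage.

Then C1-C7 and O9-C8 are the bonds to read once more. 98% of the way along the stretch of the path in which the bonds change, the electronic energy at B3LYP-D3(BJ)/def2-SVP in the gas phase lies 68.4 kcal/mol below the complex of the two partners; C1-C7 measures 1.49 Å (bond order 1.14), O9-C8 measures 1.47 Å (1.03). The point at 98% of that stretch is not the path's end: its energy stands 15.4 kcal/mol above the minimum at the product end of the path. The calculation gives a reaction energy of -83.8 kcal/mol between the minima at the two ends of the path, in electronic energy at B3LYP-D3(BJ)/def2-SVP in the gas phase.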